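In `CO/[CH:4]=[CH:8]/[CH2:7][O:9][C:2](N(C)C)=[CH2:1]` the carbon C2 carries a dimethylamino group, the terminal methylene C1 and the oxygen O9. O9 is tied through the methylene C7 to the alkene carbons C8 and C4, and C4 bears a methoxy group. The product is `CO[C@@H:4]([CH2:1][C:2](N(C)C)=[O:9])[CH:8]=[CH2:7]`.

Which bonds must change to get there? C1-C4 forms and O9-C7 breaks. C2-O9 rises to a double bond, as does C7-C8, while C1-C2 drops to a single bond and C8-C4 drops to a single bond. At the transition state the reacting atoms form a ring of six atoms, a chair.

How high is the saddle point, and what does that word cover? A convention comes before any value: unless something else is named, an energy here is an electronic energy at ωB97M-V/def2-TZVP on geometries from B3LYP-D3(BJ)/def2-SVP in the gas phase, and a barrier is counted from the reactant at its lowest located minimum. Under it the calculation finds a 25.6 kcal/mol barrier in electronic energy above the reactant at its lowest located minimum at ωB97M-V/def2-TZVP//B3LYP-D3(BJ)/def2-SVP in the gas phase.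

What does zero-point energy do to this value? With it the same saddle point shows a 24.2 kcal/mol barrier in electronic energy with zero-point energy above the reactant at its lowest located minimum at ωB97M-V/def2-TZVP//B3LYP-D3(BJ)/def2-SVP in the gas phase. At the geometry's own level, going from electronic energy to electronic energy with zero-point energy at B3LYP-D3(BJ)/def2-SVP in the gas phase lowers the barrier, counted from the reactant at its lowest located minimum, by 1.3 kcal/mol.

And the enthalpy? Here the computed value is a 23.8 kcal/mol barrier in enthalpy above the reactant at its lowest located minimum at ωB97M-V/def2-TZVP//B3LYP-D3(BJ)/def2-SVP in the gas phase.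

How does the free energy come out? The harmonic treatment yields a 25.8 kcal/mol barrier in free energy (harmonic, 1 atm) above the reactant at its lowest located minimum at ωB97M-V/def2-TZVP//B3LYP-D3(BJ)/def2-SVP in the gas phase.

Does the handling of the low modes matter? After that change the step has a 25.1 kcal/mol barrier in free energy (low modes after Grimme, 1 atm) above the reactant at its lowest located minimum at ωB97M-V/def2-TZVP//B3LYP-D3(BJ)/def2-SVP in the gas phase.

What about the standard state? For a dissolved species the standard state is a fixed reference concentration, in place of the fixed reference pressure used for a gas. Referred to it, the harmonic value is a 25.8 kcal/mol barrier in free energy (harmonic, 1 M) above the reactant at its lowest located minimum at ωB97M-V/def2-TZVP//B3LYP-D3(BJ)/def2-SVP in the gas phase.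

What do other levels make of the same geometries? Side by side, the barrier in electronic energy above the reactant at its lowest located minimum in the gas phase, always with the saddle point and the minima on both sides as optimised at B3LYP-D3(BJ)/def2-SVP, comes to 19.6 kcal/mol at B3LYP-D3(BJ)/def2-SVP, 18.0 kcal/mol at B3LYP-D3(BJ)/6-31G(d), 19.0 kcal/mol at B3LYP-D3(BJ)/def2-TZVP, 22.2 kcal/mol at PBE0-D3(BJ)/def2-TZVP and 25.6 kcal/mol at ωB97M-V/def2-TZVP. Against the geometry's own level, going from B3LYP-D3(BJ)/def2-SVP to B3LYP-D3(BJ)/6-31G(d)//B3LYP-D3(BJ)/def2-SVP, in electronic energy in the gas phase, lowers the barrier, counted from the reactant at its lowest located minimum, by 1.6 kcal/mol. With the other functional, going from B3LYP-D3(BJ)/def2-SVP to PBE0-D3(BJ)/def2-TZVP//B3LYP-D3(BJ)/def2-SVP, in electronic energy in the gas phase, raises the barrier, counted from the reactant at its lowest located minimum, by 2.6 kcal/mol.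

Which way does a surrounding medium move the barrier? For one model of acetonitrile, going from the gas phase to a conductor-like polarizable continuum model of acetonitrile at B3LYP-D3(BJ)/def2-SVP, in electronic energy, lowers the barrier, counted from the reactant at its lowest located minimum, by 1.1 kcal/mol. For the other, going from the gas phase to the SMD (solvation model based on density) continuum model of acetonitrile at B3LYP-D3(BJ)/def2-SVP, in electronic energy, moves the barrier, counted from the reactant at its lowest located minimum, by 0.7 kcal/mol, which counts as about the same. For toluene, going from the gas phase to the SMD (solvation model based on density) continuum model of toluene at B3LYP-D3(BJ)/def2-SVP, in electronic energy, moves the barrier, counted from the reactant at its lowest located minimum, by 0.5 kcal/mol, which counts as about the same.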